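`N#CC[N:1]=[N+:5]=[N-:6].CN(C)[CH:2]=[CH2:8]`

Notes to self on the azide plus enamine step. The ring in which the bonds change at the saddle point has five atoms: N1, N5, N6, C8, C2. The whole step is `N#CC[N:1]=[N+:5]=[N-:6].CN(C)[CH:2]=[CH2:8]>>CN(C)[C@@H:2]1[N:1](CC#N)[N:5]=[N:6][CH2:8]1`. The azide `N#CC[N:1]=[N+:5]=[N-:6]` carries a cyanomethyl group on N1, and N6 is its free terminal nitrogen. The alkene `[CH2:8]=[CH:2]N(C)C` has the dimethylamino group on C2, and C8 is the methylene end. Two bonds form: N1-C2 is a new bond, and N6-C8 is a new bond. C2-C8 and N1-N5 each drop to a single bond. In the product `CN(C)[C@H:2]1[CH2:8][N:6]=[N:5][N:1]1CC#N` the amino-bearing carbon is therefore attached to the substituted nitrogen, and the nitrogen-nitrogen double bond is drawn between N5 and N6.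

The saddle point and the minima on both sides were optimised at B3LYP-D3(BJ)/def2-SVP; every other level below is a single point on those geometries. What I want to keep for later: how high is the barrier at the geometry's own level, what does each of the other levels give for it, and how large is each shift?

Convention for the energies: barriers are counted from the separated molecules; unless something else is named they are given in electronic energy, in the gas phase, at B3LYP-D3(BJ)/def2-SVP. At the geometry's own level the climb comes out as a barrier of 3.8 kcal/mol in electronic energy above the separated molecules at B3LYP-D3(BJ)/def2-SVP in the gas phase. On the same geometries, the next entry is a barrier of 10.8 kcal/mol in electronic energy above the separated molecules at B3LYP/def2-SVP//B3LYP-D3(BJ)/def2-SVP in the gas phase. Next in line, the calculation finds a barrier of 4.3 kcal/mol in electronic energy above the separated molecules at PBE0-D3(BJ)/def2-SVP//B3LYP-D3(BJ)/def2-SVP in the gas phase. Then comes a barrier of 8.3 kcal/mol in electronic energy above the separated molecules at ωB97X-D/def2-SVP//B3LYP-D3(BJ)/def2-SVP in the gas phase. Same name of functional with the other basis set: a barrier of 8.6 kcal/mol in electronic energy above the separated molecules at ωB97X-D/6-311+G(d,p)//B3LYP-D3(BJ)/def2-SVP in the gas phase.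

Reaction energies, same order. The geometry's own level has a reaction energy of -28.1 kcal/mol in electronic energy between the separate, relaxed molecules of the two sides at B3LYP-D3(BJ)/def2-SVP in the gas phase. The next entry is a reaction energy of -19.7 kcal/mol in electronic energy between the separate, relaxed molecules of the two sides at B3LYP/def2-SVP//B3LYP-D3(BJ)/def2-SVP in the gas phase. After that I have a reaction energy of -35.5 kcal/mol in electronic energy between the separate, relaxed molecules of the two sides at PBE0-D3(BJ)/def2-SVP//B3LYP-D3(BJ)/def2-SVP in the gas phase. The remaining two are a reaction energy of -35.2 kcal/mol in electronic energy between the separate, relaxed molecules of the two sides at ωB97X-D/def2-SVP//B3LYP-D3(BJ)/def2-SVP in the gas phase and a reaction energy of -31.9 kcal/mol in electronic energy between the separate, relaxed molecules of the two sides at ωB97X-D/6-311+G(d,p)//B3LYP-D3(BJ)/def2-SVP in the gas phase.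

Now the shifts of the barrier. On the dispersion term: at B3LYP-D3(BJ)/def2-SVP, in electronic energy, the D3(BJ) dispersion term lowers the barrier, counted from the separated molecules, by 7.0 kcal/mol. Set against B3LYP-D3(BJ)/def2-SVP, PBE0-D3(BJ)/def2-SVP//B3LYP-D3(BJ)/def2-SVP moves the barrier, counted from the separated molecules, by 0.5 kcal/mol, which counts as about the same, both in electronic energy in the gas phase. Set against B3LYP-D3(BJ)/def2-SVP, ωB97X-D/def2-SVP//B3LYP-D3(BJ)/def2-SVP raises the barrier, counted from the separated molecules, by 4.5 kcal/mol, both in electronic energy in the gas phase. Set against B3LYP-D3(BJ)/def2-SVP, ωB97X-D/6-311+G(d,p)//B3LYP-D3(BJ)/def2-SVP raises the barrier, counted from the separated molecules, by 4.7 kcal/mol, both in electronic energy in the gas phase.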